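`CCO[C:3]1=[CH:2][C@@H:1]2O[C@H:7]1[CH:5]=[CH:8]2>>CCO[c:3]1[cH:2][cH:1]o[cH:7]1.[CH:8]#[CH:5]`

`Fc1cc(F)cc([C:3]2=[CH:2][C@@H:1]3O[C@H:7]2[CH:5]=[CH:8]3)c1>>Fc1cc(F)cc(-[c:3]2[cH:2][cH:1]o[cH:7]2)c1.[CH:8]#[CH:5]`

Read from left to right, both reactions drawn here are of one class: each is a retro-Diels-Alder loss of an alkyne from a 7-oxanorbornadiene to a furan.

One swap between the two structures: C3 carries an ethoxy group in the ethoxy member and a 3,5-difluorophenyl group in the 3,5-difluorophenyl member. Everything else in the drawing is identical. Each reactant is a bicycle: a six-membered carbon ring with one oxygen bridging two of its atoms. Those two bridgeheads are C1 and C7. The ring's double bonds are drawn between C2 and C3 and between C5 and C8.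

Bond bookkeeping: C1-C8 breaks and C7-C5 breaks, and no new bond joins two atoms that were unconnected. Along with that, C1-C2 rises to a double bond, C3-C7 rises to a double bond, C2-C3 drops to a single bond, and C5-C8 rises to a triple bond. The oxygen bridge stays attached at both ends.

Where the group sits: on C3, an atom that neither gains nor loses a neighbour, but one bonded directly to C7, which loses C7-C5. Note for later: ethoxy is attached through its oxygen, the aryl group through a ring carbon, with its two fluorines meta to that carbon.

Products: acetylene, the same for both, and a five-membered furan ring that still has the varied group on C3.

The geometries come from the gas phase for both media; at 1.0 kcal/mol or less a gap counts as too close to call; the kind of energy and the level stay the same throughout: electronic energy, at B3LYP-D3(BJ)/def2-SVP; a barrier means, for both members, the height above the reactant at its lowest located minimum.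

In the gas phase one finds a barrier of 39.5 kcal/mol for the ethoxy member and of 36.8 kcal/mol for the 3,5-difluorophenyl member: the 3,5-difluorophenyl member has the lower barrier, by 2.7 kcal/mol.

In a conductor-like polarizable continuum model of toluene, the ethoxy member has a barrier of 39.6 kcal/mol and the 3,5-difluorophenyl member one of 36.9 kcal/mol; the gap is 2.7 kcal/mol, and the lower barrier is the 3,5-difluorophenyl member's.

Going from the gas phase to the conductor-like model of toluene, the barrier of the ethoxy member moves by +0.1 kcal/mol, that of the 3,5-difluorophenyl member by +0.1 kcal/mol: taken as the 3,5-difluorophenyl member's barrier less the ethoxy member's, the gap is -2.7 kcal/mol before the change and after, the same to the tenth.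

Over 202 counted pairs, made of 157 reactions of this class, a barrier's move has a median size of 0.1 kcal/mol, a gap's move one of 0.1 kcal/mol, and eight of ten gaps move by no more than 0.2 kcal/mol; where the gap is called in the gas phase, in 95 pairs, the order holds in the conductor-like model of toluene in 93, turns in none and is too close to call in 2; this pair is among those counted.

If a further pair of this class is in question, what the gap is in the gas phase serves as the estimate in the conductor-like model of toluene, and eight of ten stay within 0.2 kcal/mol of that; a single barrier moves no further here than a gap: 0.1 kcal/mol in the median against 0.1 kcal/mol; what is counted is what the change of medium does to a pair's gap, not the error of the continuum model.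

For this pair the gap's move is 0.0 kcal/mol: within the 0.2 kcal/mol that covers eight cases of ten; and the order stands: the lower barrier is the 3,5-difluorophenyl member's in the gas phase and in the conductor-like model of toluene.

How often such an estimate holds was counted on some computed cases of the class; for further cases it may hold less often.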